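`[CH-:8]=[NH2+:5].CN[CH:3]([OH:2])[CH2:7]C`

I start with the bonds. C8-H2 forms and C8-C7 forms. H2-O2 breaks and C7-C3 breaks. That is the whole list of bonds made and broken as drawn.

Now the molecules. One partner is `[CH-:8]=[NH2+:5]`, a carbon C8 with a formal negative charge, joined to a nitrogen N5 with a formal positive charge. The other partner is `CN[CH:3]([OH:2])[CH2:7]C`. Its carbon C3 carries a hydroxyl group, a methylamino group and an ethyl group. O2 holds H2. C7 is the methylene end of the ethyl group.

What comes out? `CN[CH:3]=[O:2]` and `C[CH2:7][CH2:8][NH2:5]`. I read the second product. C8 now holds the former H2 and C7, and it still holds N5, though C8-N5 drops to a single bond. So C8 takes up both a hydrogen and an ethyl group from the other partner. I read the other product. C3 keeps its nitrogen and its oxygen, and C3-O2 rises to a double bond.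

I trace the reacting atoms around. C8 to H2, H2 to O2, O2 to C3, C3 to C7, C7 to C8. That is a ring of five atoms. N5 hangs on C8 outside it.

My questions. Does the hydrogen move with the ethyl group, or one after the other? Where on the path does the transition state lie? How high is it?

I need conventions. For the bonds, by bond order is meant the Wiberg bond order in the IAO basis. For the energies, what follows is electronic energy at B3LYP-D3(BJ)/def2-SVP in the gas phase wherever nothing else is named, with each barrier counted from the complex of the two partners.

I walk the path from the reactant end. I look at H2 and ask where it stands between O2 and C8. I also look at the ethyl group and ask how C7 stands to C3 and to C8. In the calculation, 24% into the stretch of the path in which the bonds change, the electronic energy at B3LYP-D3(BJ)/def2-SVP in the gas phase stands at 35.2 kcal/mol above the complex of the two partners; C8-H2 is 1.21 Å long (bond order 0.67), C8-C7 is 2.46 Å long (0.10), H2-O2 is 1.48 Å long (0.24), C7-C3 is 1.75 Å long (0.81).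

Next I want the top. Where is it? On the computed path, the transition state comes at 38% of the stretch of the path in which the bonds change. How high is it? The saddle point carries a barrier of 38.9 kcal/mol in electronic energy above the complex of the two partners at B3LYP-D3(BJ)/def2-SVP in the gas phase. On the same geometry, the second level has a barrier of 42.9 kcal/mol in electronic energy above the complex of the two partners at ωB97M-V/def2-TZVP//B3LYP-D3(BJ)/def2-SVP in the gas phase.

I go on, past the top. H2 is one thing to check again. The thing I watch now is C7, between the carbon it leaves and the carbon it joins. At this stop, 73% into the stretch of the path in which the bonds change, the electronic energy at B3LYP-D3(BJ)/def2-SVP in the gas phase stands at 19.4 kcal/mol above the complex of the two partners; C8-H2 is 1.09 Å long (bond order 0.90), C8-C7 is 2.13 Å long (0.67), H2-O2 is 1.82 Å long (0.04), C7-C3 is 2.30 Å long (0.13).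

That leaves the question of sequence. I take the hydrogen pair by itself. Here along the path H2-O2 and C8-H2 change together. Then I set the hydrogen against the ethyl group, one bond of each kind. On the breaking side, along the path H2-O2 changes before C7-C3. On the forming side, along the path C8-C7 lags behind C8-H2.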